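A: Look at the left side of `c1cc([C@H:6]2[CH:7]=[CH:1][O:3]2)ccn1>>c1cc(/[CH:6]=[CH:7]/[CH:1]=[O:3])ccn1`: C6 bears one hydrogen and a six-membered ring with one ring nitrogen, joined through the ring carbon across from that nitrogen.

B: And what stands next to C6?

A: C7 on one side and O3 on the other. C7 and C1 each bear one hydrogen and share a double bond, and C1 is bonded to O3. The ring has four atoms: C6, C7, C1 and O3.

B: O3 then stands between a saturated carbon and an alkene carbon. What is drawn on the right side?

A: An open chain. The nitrogen ring stays on C6, a double bond joins C6 and C7, and the nitrogen ring and C1 stand trans across it. C1 is now an aldehyde carbon, with O3 as its carbonyl oxygen.

B: Which bonds have to change?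

A: O3-C6 breaks. C1-C7 drops to a single bond. C7-C6 rises to a double bond, and O3-C1 rises to a double bond. No new bond joins atoms that were apart on the left.

B: Count the bonds among those four atoms for me.

A: The left side draws four bonds, one of them double. The right side draws three bonds, two of them double. Each of C6, C7 and C1 keeps its one hydrogen, and the nitrogen ring keeps all its bonds as drawn.

B: That is one step from ring to chain, through one saddle point. What does it cost?

A: No structure was relaxed in a solvent: each number there rests on single points at the gas-phase geometries and is set against the gas phase; energies are electronic, at B3LYP-D3(BJ)/def2-SVP, the barrier counted from the minimum at the reactant end of the path; 0.5 kcal/mol or less counts as about the same.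

B: The saddle point stands between the ring on the left and the chain on the right.

A: The calculation finds a barrier of 18.9 kcal/mol in the gas phase.

B: With the conductor-like model, acetonitrile lowers the barrier by 0.8 kcal/mol; toluene lowers it by 0.4 kcal/mol: the second counts as about the same as in the gas phase.

A: With SMD, acetonitrile lowers the barrier by 0.5 kcal/mol; toluene lowers it by 0.3 kcal/mol: both count as about the same as in the gas phase.

B: For each solvent the two continuum models, the conductor-like one and SMD, give barriers within 0.5 kcal/mol of each other.

A: Charges are IAO charges.

B: The labelled atoms are the ring oxygen O3, the ring carbon C6 and the two alkene carbons C7 and C1; at them O3-C6 breaks, O3-C1 rises to a double bond, C7-C6 rises to a double bond and C1-C7 drops to a single bond.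

A: At the transition state the labelled atoms bear 0.16 e more charge, signs aside, than at the reactant end of the path.

B: In every 100 steps computed alike whose labelled atoms bear over 0.10 e more charge, signs aside, at the transition state, acetonitrile in the conductor-like model lowers the barrier in 64, raises it in 15 and leaves it about the same in 21: this step belongs to the 64 with the lower barrier; in SMD acetonitrile leaves this step's barrier about the same.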